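The bonds to be made and broken are read from the labelled reaction `O=[C:5]([N:8]=[N+:2]=[N-:1])[c:6]1cccc(Oc2ccccc2)c1>>[N:1]#[N:2].O=[C:5]=[N:8][c:6]1cccc(Oc2ccccc2)c1`. As drawn, from left to right, this step is a Curtius rearrangement. C6-N8 is the new bond on the product side, and C6-C5 and N8-N2 are gone. The single reactant, `[N-:1]=[N+:2]=[N:8][C:5](=O)[c:6]1cccc(Oc2ccccc2)c1`, is an acyl azide. Its carbonyl carbon C5 bears a doubly bonded oxygen and has two further neighbours: the ring carbon C6 and the azide nitrogen N8. The azide chain runs from N8 through N2 to N1, with double bonds N8-N2 and N2-N1, a formal positive charge on N2 and a formal negative charge on N1. C6 belongs to a benzene ring, and a phenoxy group stands meta to C6 on that ring, its oxygen linking a second benzene ring. Two molecules stand on the product side. One is molecular nitrogen, `[N:1]#[N:2]`, built from N1 and N2, in which N2-N1 rises to a triple bond. The other is the aryl isocyanate `O=[C:5]=[N:8][c:6]1cccc(Oc2ccccc2)c1`. In this molecule C5 has two neighbours, the oxygen and N8, and carries a double bond to each, as C5-N8 rises to a double bond. N8 has C5 and the ring carbon C6 as its neighbours, and the ring is attached through nitrogen at the position where the reactant has the carbonyl carbon. The formal charges of the azide chain are absent from both products. The geometries come from B3LYP-D3(BJ)/def2-SVP and stay the same at both levels; all energies are electronic energies in the gas phase; each reaction energy is taken between the separate, relaxed molecules of the two sides. The reaction energy of this step is -47.1 kcal/mol at B3LYP/def2-SVP, -44.0 kcal/mol at B3LYP-D3(BJ)/def2-SVP: a shift of +3.1 kcal/mol. For this class (224 counted steps), the shift has its median at +3.2 kcal/mol; +2.4 kcal/mol to +3.8 kcal/mol holds eight of ten; among those counted, this step lies inside that span. On a further step of the class, the estimate of the reaction energy at B3LYP-D3(BJ)/def2-SVP is the value at B3LYP/def2-SVP plus 3.2 kcal/mol; 0.8 kcal/mol is the margin, that span's farthest reach from its median; it is the shift's spread that the margin measures: how near either level comes to the true value is another matter. For this step the rule yields -47.1 kcal/mol plus 3.2 kcal/mol, that is -43.9 kcal/mol; the calculation at B3LYP-D3(BJ)/def2-SVP has -44.0 kcal/mol, 0.1 kcal/mol away, inside the margin. B3LYP-D3(BJ)/def2-SVP puts this step's reaction energy too high: on the same geometries ωB97M-V/def2-TZVP gives -53.1 kcal/mol.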